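Start with the groups on the drawing, labels included: `COC(=O)[C:11]1=[CH:2][C@H:8]2[C:9](=O)[O:7][C@@H:4]1[CH:6]=[C:5]2C`. You can see two bridgeheads, C4 and C8. C4 carries the oxygen O7 and stands next to C11, which bears the ester group. C8 carries the carbonyl carbon C9 and stands next to C5, which bears the methyl group. C9 is bonded to O7, so a two-atom bridge joins C8 to C4. Between the bridgeheads you also find two double bonds, one from C11 to C2 and one from C5 to C6. Now the reaction as drawn: `COC(=O)[C:11]1=[CH:2][C@H:8]2[C:9](=O)[O:7][C@@H:4]1[CH:6]=[C:5]2C>>COC(=O)[c:11]1[cH:2][cH:8][c:5](C)[cH:6][cH:4]1.O=[C:9]=[O:7]`.

As drawn, from left to right, this step is a retro-Diels-Alder loss of carbon dioxide from the bicyclic adduct of a 2-pyrone and an alkyne.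

What changes? Two bonds break, C8-C9 and C4-O7. The bridge leaves as `O=C=O`, and the ring carbons C11, C2, C8, C5, C6 and C4 stay behind in `COC(=O)c1ccc(C)cc1`.

Now put yourself in the place of a forecaster working from these structures. The forecaster expected a strongly exothermic step because a fully conjugated ring and a very stable small molecule would both appear. It reasoned that such a step should have an early transition state. It thought that C8-C9 would be the stronger bond and would keep the bridge anchored until the oxygen end had moved away, so C4-O7 should change ahead of C8-C9. It expected no intermediate and a single smooth descent from the transition state, so one stage should carry the whole path. The forecaster judged the barrier by bridged lactones that should break up under mild heating.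

Now let the calculation speak. What follows is electronic energy at B3LYP-D3(BJ)/def2-SVP in the gas phase wherever nothing else is named, with each barrier counted from the minimum at the reactant end of the path. Bond orders are Wiberg bond orders in the IAO basis.

Keep your eye on C8-C9 and C4-O7: at 5% of the stretch of the path in which the bonds change the electronic energy at B3LYP-D3(BJ)/def2-SVP in the gas phase is 5.0 kcal/mol above the minimum at the reactant end of the path, with C8-C9 at 1.58 Å (bond order 0.86), C4-O7 at 1.61 Å (0.79). Where does the transition state lie? The transition state lies at 35% of the stretch of the path in which the bonds change. Now look at C8-C9 and C4-O7 there: at 35% of the stretch of the path in which the bonds change the electronic energy at B3LYP-D3(BJ)/def2-SVP in the gas phase is 13.8 kcal/mol above the minimum at the reactant end of the path, with C8-C9 at 1.75 Å (bond order 0.64), C4-O7 at 1.92 Å (0.45). C4-O7 is further along than C8-C9 at the transition state.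

Do the bonds change together or one after the other? C4-O7 is half changed at 35% of the stretch of the path in which the bonds change, and C8-C9 is half changed at 50% of that stretch. On the sequence, the blind forecast that C4-O7 would change before C8-C9 along the path has the numbers leaning its way: they put C4-O7 ahead, though not by enough on every measure for a firm call. As to the place of the saddle point, the blind forecast that the transition state would be early holds: the two breaking bonds have made 39% of their change in bond order at the transition state, on average: by that measure (under 40% early, over 60% late) it is early; where it lies on the way, in per cent of the stretch, is another measure.

How high is the climb? The calculation gives a barrier of 18.3 kcal/mol in electronic energy above the minimum at the reactant end of the path at ωB97M-V/def2-TZVP//B3LYP-D3(BJ)/def2-SVP in the gas phase. Right beside it stands a barrier of 13.8 kcal/mol in electronic energy above the minimum at the reactant end of the path at B3LYP-D3(BJ)/def2-SVP in the gas phase. The blind forecast of 27.0 kcal/mol for the barrier in electronic energy above the minimum at the reactant end of the path at B3LYP-D3(BJ)/def2-SVP in the gas phase was 13.2 kcal/mol too high.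

At 35% of the stretch of the path in which the bonds change the path is not yet at its end: the energy there lies 64.7 kcal/mol above the minimum at the product end of the path. The calculation arrives at a -50.9 kcal/mol reaction energy in electronic energy between the minima at the two ends of the path at B3LYP-D3(BJ)/def2-SVP in the gas phase.

And the shape of the path? The blind forecast that the path would run in one stage holds: the path runs in one stage.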